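Question: for the loss of dihydrogen from `CCCOCC`, which bonds change, how far has each come at the saddle point, and how high is the barrier?

Read the structures as drawn. The reactant `CC[CH2:8]O[CH2:1]C` is an open-chain ether. C1 and C8 are the two carbons bonded to the oxygen. C1 carries a methyl group and the hydrogen H1; C8 carries an ethyl group and the hydrogen H8. In the products, `C[CH-:1][O+]=[CH:8]CC` and `[H][H]`, the oxygen is drawn with a formal positive charge and a double bond to C8, and C1 is drawn with a formal negative charge. The bond C1-H1 breaks and the bond C8-H8 breaks. Between the two hydrogens the bond H8-H1 forms. At the transition state the reacting atoms form a ring of five atoms.

What would one expect from the structures alone? The forecaster reasoned that two strong bonds from carbon to hydrogen are traded for one bond between hydrogens and a weak pi system. The forecaster concluded that the product side should lie high, and that the way back should cost only a small extra climb on top of it. The forward barrier was expected to be high for that reason. The forecaster inferred that the dihydrogen unit should be close to finished at the saddle point, so that H8-H1 should be only moderately stretched. It reasoned that C1-H1 should be substantially stretched, with a small remaining bond order. The forecaster judged that each hydrogen would still be shared between its carbon and its new partner, so that C1-H1 should be further along than H8-H1.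

The saddle point and the energies at B97-D3/def2-mSVP are those of the data set of Grambow, Pattanaik and Green: electronic energies in the gas phase, each side as the set optimised it, the molecules of a side together as one complex. The set checked that the motion of the imaginary mode fits the bonds that change and reports no path followed down from the saddle point. Bond orders (Wiberg, IAO basis) and IAO charges are ours, at B3LYP-D3(BJ)/def2-SVP on the set's geometries, as is any energy named at that level.

How long are the three bonds in the five-atom ring? The optimised saddle point shows 0.83 Å for H8-H1 and 1.82 Å for C1-H1 and 1.90 Å for C8-H8 at the transition state. For reference, the ether has a C1-H1 distance of 1.11 Å in the reactant and a C8-H8 distance of 1.11 Å, and the other side has an H8-H1 distance of 0.75 Å in the products' complex. On the new bond, the blind forecast of 0.95 Å for H8-H1 at the transition state came out 0.12 Å too long, which counts as a hit. The forecast of 1.55 Å for C1-H1 came out 0.27 Å too short.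

How far has each bond come? In bond orders, H8-H1 has made 74% of its change in bond order, C1-H1 has made 76% of its change in bond order, and C8-H8 has made 77% of its change in bond order. Now the comparison of the two bonds: the blind forecast that C1-H1 would be further along than H8-H1 at the transition state does not hold: C1-H1 and H8-H1 are about equally far along at the transition state. On where the saddle point lies: this is a late transition state.

Do the departing hydrogens carry charge? The ether has H1 with a charge of 0.10 e in the reactant and H8 with a charge of 0.10 e. The saddle point has H1 with a charge of -0.01 e at the transition state and H8 with a charge of -0.04 e.

How high is the climb? The calculation finds a barrier above the reactant that comes to 71.6 kcal/mol. For this quantity, the blind forecast of 95.0 kcal/mol for the barrier came out 23.4 kcal/mol too high. The two sides differ by a reaction energy of 68.4 kcal/mol. The way back is left with a reverse barrier of 3.2 kcal/mol above the products' complex.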